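`c1ccc(S[C:5]([CH:4]=[CH2:6])=[CH2:9])cc1.FC[CH:7]=[O:2]`

Six atoms, C9, C5, C4, C6, O2 and C7, make up the ring in which the bonds change at the transition state of `c1ccc(S[C:5]([CH:4]=[CH2:6])=[CH2:9])cc1.FC[CH:7]=[O:2]>>FC[C@@H:7]1[CH2:9][C:5](Sc2ccccc2)=[CH:4][CH2:6][O:2]1`. As drawn, from left to right, this step is a hetero-Diels-Alder reaction of a diene with a heterodienophile. The diene `[CH2:6]=[CH:4][C:5](=[CH2:9])Sc1ccccc1` carries a phenylthio group on C5, and its two double bonds are C9-C5 and C4-C6. The heterodienophile `[O:2]=[CH:7]CF` brings the carbon-oxygen double bond C7-O2, with a fluoromethyl group on C7. Two bonds form, C9-C7 and C6-O2, and they close the ring. C9-C5, C4-C6 and C7-O2 each drop to a single bond, while C5-C4 rises to a double bond. The product `FC[C@@H]1CC(Sc2ccccc2)=CCO1` is a six-membered ring with one oxygen atom in it. The calculation finds an exo transition state for this step.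

How high is the barrier of this step? From which point is it counted, and how much does the number depend on that point? What becomes of it when other methods evaluate the same structures?

An answer needs a convention: here the level is ωB97M-V/def2-TZVP//B3LYP-D3(BJ)/def2-SVP in the gas phase, energies are told in electronic energy and a barrier is measured from the separated molecules, save where something else is named. For this saddle point the calculation gives a 20.3 kcal/mol barrier in electronic energy above the separated molecules at ωB97M-V/def2-TZVP//B3LYP-D3(BJ)/def2-SVP in the gas phase. That count starts from the two molecules apart. The two partners also form a complex, and this minimum stands at the reactant end of the path. Counting from that complex, the same saddle point carries a 24.4 kcal/mol barrier in electronic energy above the complex of the two partners at ωB97M-V/def2-TZVP//B3LYP-D3(BJ)/def2-SVP in the gas phase. How far apart do the two zeros lie at the level that produced the geometries? Counted from the complex of the two partners the barrier in electronic energy at B3LYP-D3(BJ)/def2-SVP in the gas phase is 7.1 kcal/mol higher than counted from the separated molecules. One caution: in a basis of this size each partner borrows the other's basis functions once the two are close, which lowers the complex and the transition state by a few kcal/mol against the separated molecules (basis-set superposition).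

The next question turns to the method that evaluates the energy. Keeping the structures of the saddle point and of the minima on both sides as B3LYP-D3(BJ)/def2-SVP gave them, the barrier in electronic energy above the separated molecules in the gas phase is 13.5 kcal/mol at B3LYP-D3(BJ)/def2-SVP, 16.1 kcal/mol at M06-2X/6-31G(d), 20.3 kcal/mol at M06-2X/def2-TZVP, 14.6 kcal/mol at PBE0-D3(BJ)/def2-TZVP and 20.3 kcal/mol at ωB97M-V/def2-TZVP. Each of these values can also be read as a shift from the level that produced the geometries. Take the first of the two M06-2X evaluations: set against B3LYP-D3(BJ)/def2-SVP, M06-2X/6-31G(d)//B3LYP-D3(BJ)/def2-SVP raises the barrier, counted from the separated molecules, by 2.6 kcal/mol; both barriers are in electronic energy in the gas phase. With the same functional in its other basis, set against B3LYP-D3(BJ)/def2-SVP, M06-2X/def2-TZVP//B3LYP-D3(BJ)/def2-SVP raises the barrier, counted from the separated molecules, by 6.8 kcal/mol; both barriers are in electronic energy in the gas phase. For a different functional, set against B3LYP-D3(BJ)/def2-SVP, PBE0-D3(BJ)/def2-TZVP//B3LYP-D3(BJ)/def2-SVP raises the barrier, counted from the separated molecules, by 1.1 kcal/mol; both barriers are in electronic energy in the gas phase.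

Where does the step lead once the ring has closed? The step has a reaction energy that comes to -27.6 kcal/mol in electronic energy between the minima at the two ends of the path at ωB97M-V/def2-TZVP//B3LYP-D3(BJ)/def2-SVP in the gas phase. The path shows a reaction energy that comes to -24.7 kcal/mol in electronic energy between the minima at the two ends of the path at B3LYP-D3(BJ)/def2-SVP in the gas phase.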